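On seeing `C1CN(C)CCC1c1c(OC)cc(OC)c(c1)C(=O)/[CH:5]=[CH:2]/c1c(F)cccc1.[cH:6]1o[cH:1][cH:4][cH:9]1>>c1(c(cc(c(c1)C1CCN(C)CC1)OC)OC)C(=O)[C@@H:5]1[C@@H:2](c2ccccc2F)[C@@H:6]2[CH:9]=[CH:4][C@H:1]1O2`, the forecaster thought the furan a poor partner. It reasoned that the reaction would sacrifice the aromatic stabilisation of that ring. The forecaster saw the drawings, the bonds that change, the method and the questions, but no number.

How high should the barrier be? The forecaster judged the enone only moderately activated. It reasoned that the two alkoxy groups of the dimethoxyaryl ring would dilute the electron pull of the ketone. It expected the conjugation of the fluorophenyl group with the double bond to be lost on reaction. All of this should raise the barrier. Two points should work against it. The forecaster reasoned that no entropy penalty would count in the measure asked for. Dispersion attraction between the furan and the large aromatic surfaces should lower the transition state.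

Which forming bond should be the more advanced at the transition state? The forecaster reasoned that the ketone would make C2 the electrophilic end of the alkene. It expected the furan carbon C6 to attack C2 first. C2-C6 should therefore be well advanced. C5 should carry developing enolate character and should be less committed to bonding. The forecaster concluded that C5-C1 should be clearly the longer of the two.

Now the structures of the product side. In the product C2 is bonded to C6 and C5 to C1, the furan oxygen bridges C1 and C6, and the remaining double bond lies between C4 and C9.

The reaction is a Diels-Alder reaction.

What does the step cost? The scale is gas-phase electronic energy, from the separated molecules. Both geometries and energies come from the neural network potential OrbMol v2. The potential aims to copy ωB97M-V with def2-TZVPD. Energies and geometries both carry a correction from a small network taught on related steps at the potential's target DFT level. The calculation puts the step at a barrier of 18.1 kcal/mol. The blind guess of 19.0 kcal/mol for the barrier was 0.9 kcal/mol too high. A single starting conformer stands behind the barrier.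

And the step as a whole? It comes with an energy of reaction of -11.9 kcal/mol between the separated, relaxed molecules of the two sides.

What do the bonds look like at the transition state? Charges and Wiberg bond orders come from GFN2-xTB. The alkene of the substrate shows C5-C2 with a bond order of 1.37 at the saddle point. Around the furan ring stand C6-C9 with a bond order of 1.29, C9-C4 with a bond order of 1.56 and C4-C1 with a bond order of 1.30. The two forming bonds carry C2-C6 with a bond order of 0.41 and C5-C1 with a bond order of 0.34. The substrate has taken up electron density at the saddle point, and the furan has given up electron density at the transition state.

That leaves the lengths of the two new bonds. The optimised product has C2-C6 at 1.56 Å at the product end of the path and C5-C1 at 1.57 Å at the path's end. The saddle point has C2-C6 at 2.04 Å. The forecast of 2.05 Å for C2-C6 proved 0.01 Å too long. For the other new bond, the saddle point has C5-C1 at 2.16 Å at the transition state. The guess of 2.50 Å for C5-C1 proved 0.34 Å too long. The carbonyl group on the alkene lies under the diene (endo), and the other approach is not told here.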